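Given `O1[C@H](CO)[C@@](O)([C@H]([C@@H]1n1ccc(=O)[nH]c1=O)O)C[C:6]#[CH:2].COc1ccc(cc1)[N:4]=[N+:8]=[N-:3]>>c1cn([C@@H]2O[C@@H]([C@@](O)([C@H]2O)C[c:6]2[cH:2][n:4](-c3ccc(cc3)OC)[n:8][n:3]2)CO)c([nH]c1=O)=O`, the forecaster reasoned that the alkyne would get no help from conjugation or from a withdrawing group, since it would carry only a hydrogen and a methylene group. As drawn, the step is a cycloaddition of an azide to a terminal alkyne that gives the 1,4-triazole. The forecaster saw the structures, the bonds that change, the method and the questions, but no number.

What can be read off the drawing? In the substrate, C2 is the terminal alkyne carbon and bears the hydrogen, while C6 is the internal alkyne carbon and is joined to a methylene group. In the anisyl azide, N4 bears the aryl ring, N8 is the central nitrogen and N3 is the terminal one. Two bonds form: C2-N4 and C6-N3.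

What would the barrier depend on? The forecaster judged that the cost of bending the azide and the alkyne would dominate it. The forecaster thought that the methoxy group on the ring would have scant effect on that cost. The forecaster assumed that the partners would lose contacts with the nucleoside as they reorganised, and that this would add to the barrier. The sugar hydroxyl groups or the uracil ring might hold the azide, which would push the value up. The forecaster concluded with one figure for the barrier.

And the forming bonds? The forecaster reasoned that N4 could approach C2 closely because C2 would carry only hydrogen. The forecaster expected C6-N3 to be the longer of the two because C6 would carry the side chain. The forecaster named one length for each bond.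

What has to be settled before an energy can be read? The source of energies and geometries is OrbMol v2 (a neural network potential). The potential approximates ωB97M-V/def2-TZVPD. Geometries and energies both include a correction from a small network taught on related steps at the potential's target DFT level. Energies are gas-phase electronic energy, measured from the partners' complex.

How high is the barrier? The computation yields a barrier of 25.2 kcal/mol. The blind forecast of 23.0 kcal/mol for the barrier lay 2.2 kcal/mol too low. Only one starting conformer and arrangement of the partners was followed.

What of the product side? The calculation records a -66.5 kcal/mol reaction energy between the path's two minima.

Energies alone say nothing about the bonds, so the structure at the saddle point has to be examined. GFN2-xTB gave charges and Wiberg bond orders. The forming bonds show a bond order of 0.27 for C2-N4 at the saddle and a bond order of 0.27 for C6-N3. The alkyne and the azide carry a bond order of 2.57 for C2-C6, a bond order of 1.44 for N4-N8 and a bond order of 2.07 for N8-N3.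

Has charge moved between the partners? The substrate has given up electron density at the transition state, and the anisyl azide has taken up electron density at the transition state.

A length means little without a yardstick. The triazole ring has a C2-N4 length of 1.35 Å at the product end of the path and C6-N3 at 1.36 Å at the path's end.

How long is C2-N4 in the transition structure? The computed structure shows a C2-N4 separation of 2.10 Å at the transition state. The guess of 2.10 Å for C2-N4 came out right to the printed digit.

And C6-N3? The same structure places C6-N3 at 2.16 Å in the transition structure. The forecast of 2.25 Å for C6-N3 turned out 0.09 Å too long.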